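`CC(=O)[N:3]([NH2:5])[CH:7](C)[C:9](=O)O`

Which atoms take part? At the saddle point the reacting atoms form a ring of five: H5, N5, N3, C7 and C9. The starting molecule is `CC(=O)[N:3]([NH2:5])[CH:7](C)[C:9](=O)O`. Reading it off, N3 carries an acetyl group, the amino nitrogen N5 and the carbon C7. C7 in turn holds a methyl group and the carboxyl carbon C9. H5 sits on N5.

What has to happen for the products `[H]/[N:5]=[N+:3](/C(C)=O)[CH-:7]C` and `O=[CH:9]O` to appear? The bond N5-H5 breaks. The bond C7-C9 breaks. The bond C9-H5 forms, so the carboxyl group leaves as formic acid with the hydrogen that came from nitrogen. The fragment left over is drawn with a positive formal charge on N3, a negative one on C7 and a double bond between N5 and N3.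

The drawing says which bonds change, but it gives no height. How high is the saddle point above the starting minimum, and where do the products lie? Before any energy can be read, its convention has to be known: the level is B3LYP-D3(BJ)/def2-SVP in the gas phase and the energies are given in electronic energy, unless something else is named; a barrier is counted from the minimum at the reactant end of the path. The saddle point and the minima on both sides were optimised there, and every other level is a single point on those geometries.

For the climb the calculation gives a 68.5 kcal/mol barrier in electronic energy above the minimum at the reactant end of the path at B3LYP-D3(BJ)/def2-SVP in the gas phase. For the far end of the path it gives a reaction energy of 45.1 kcal/mol in electronic energy between the minima at the two ends of the path at B3LYP-D3(BJ)/def2-SVP in the gas phase.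

How much of this is tied to the level? Take the same functional and basis set with the dispersion correction left off. The calculation then gives a 69.5 kcal/mol barrier in electronic energy above the minimum at the reactant end of the path at B3LYP/def2-SVP//B3LYP-D3(BJ)/def2-SVP in the gas phase. Against the geometry's own level, going from B3LYP-D3(BJ)/def2-SVP to B3LYP/def2-SVP//B3LYP-D3(BJ)/def2-SVP, in electronic energy in the gas phase, raises the barrier, counted from the minimum at the reactant end of the path, by 1.1 kcal/mol. The products come out with a reaction energy of 44.8 kcal/mol in electronic energy between the minima at the two ends of the path at B3LYP/def2-SVP//B3LYP-D3(BJ)/def2-SVP in the gas phase.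

What does another functional with another basis set give for the same structures? Here the calculation gives a 74.0 kcal/mol barrier in electronic energy above the minimum at the reactant end of the path at ωB97M-V/def2-TZVP//B3LYP-D3(BJ)/def2-SVP in the gas phase. The two ends of the path are separated by a reaction energy of 48.5 kcal/mol in electronic energy between the minima at the two ends of the path at ωB97M-V/def2-TZVP//B3LYP-D3(BJ)/def2-SVP in the gas phase. As for the movement of the barrier, going from B3LYP-D3(BJ)/def2-SVP to ωB97M-V/def2-TZVP//B3LYP-D3(BJ)/def2-SVP, in electronic energy in the gas phase, raises the barrier, counted from the minimum at the reactant end of the path, by 5.5 kcal/mol.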